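A: On seeing `COC[C:3](=[O:8])/[CH:5]=[C:7](/C(F)(F)F)[O:1][SiH:6](C)C>>COC/[C:3]([O:8][SiH:6](C)C)=[CH:5]/[C:7](C(F)(F)F)=[O:1]` the forecaster pictured silicon bound to both oxygens at once.

B: Read the drawing for me. What sits where?

A: Si6 carries a hydrogen and two methyl groups and starts on O1. O1 sits on C7, which also bears the trifluoromethyl group. C5 links C7 to C3, and C3 carries O8 and the methoxymethyl group. On the product side Si6 sits on O8, and O1 is a carbonyl oxygen on C7. The step drawn here, read from left to right, is a 1,5-shift of a silyl group between the two oxygens of a silyl enol ether of a 1,3-dicarbonyl compound.

B: Which bonds must change?

A: O8-Si6 forms and O1-Si6 breaks. C3-C5 rises to a double bond and C7-O1 rises to a double bond. O8-C3 drops to a single bond and C5-C7 drops to a single bond.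

B: What did that picture promise for the saddle point?

A: The forecaster reasoned that silicon would tolerate five-coordination well. Both silicon-oxygen bonds should be stretched to similar lengths, each somewhat longer than a normal single bond.

B: Did the substituents enter into it?

A: The forecaster argued that the trifluoromethyl group on C7 would make O1 a weaker donor to silicon. It reasoned that O8 would bind silicon more tightly. The saddle point should then be central, with O1-Si6 marginally shorter than O8-Si6.

B: And the height of the climb?

A: The forecaster judged that the barrier should be low because silicon would never lose a bonding partner. It expected a price all the same for stretching two partial silicon-oxygen bonds and puckering the ring.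

B: Then to the calculation, starting from the two ends of the path.

A: The optimised minima have O1-Si6 measuring 1.73 Å at the reactant end of the path and O8-Si6 measuring 1.73 Å at the product end of the path.

B: Next the saddle point, starting with the bond that silicon is about to gain.

A: The optimised saddle point has O8-Si6 measuring 1.96 Å at the transition state. The forecast of 2.03 Å for O8-Si6 is 0.07 Å longer than the calculated value and counts as a hit.

B: And the bond that silicon is leaving?

A: Here the same structure shows O1-Si6 measuring 1.94 Å. The forecast of 1.97 Å for O1-Si6 is 0.03 Å longer than the calculated value and counts as a hit. O8-Si6 at the transition state, 1.96 Å, and O1-Si6, 1.94 Å, are about the same.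

B: How far have the bonds come by that point?

A: For this question, bond orders are Wiberg bond orders in the IAO basis and charges are IAO charges, at B3LYP-D3(BJ)/def2-SVP. The saddle point carries an O8-Si6 bond order of 0.43 at the transition state and an O1-Si6 bond order of 0.44.

B: What about the atoms of the chain between the two oxygens?

A: Along the carbons stand a C3-C5 bond order of 1.29 and a C5-C7 bond order of 1.41. The carbon-oxygen bonds have a C7-O1 bond order of 1.40 and an O8-C3 bond order of 1.46.

B: As a share of the whole change?

A: O8-Si6 has made 61% of its change in bond order, and O1-Si6 has made 38% of its change in bond order. On average the two forming and breaking bonds stand at 49% of their change in bond order. The blind forecast that the transition state would be central holds: the saddle point is central.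

B: Where do the charges stand on the three atoms that carry the shift?

A: The first oxygen has -0.53 e on O1 at the reactant end of the path and -0.45 e on O1 at the transition state. The second has -0.43 e on O8 at the reactant end of the path and -0.45 e on O8 at the transition state. Silicon has 1.16 e on Si6 at the reactant end of the path and 1.13 e on Si6 at the transition state.

B: Now the energies. What is the convention?

A: For everything on that side, energies are given in electronic energy at ωB97M-V/def2-TZVP//B3LYP-D3(BJ)/def2-SVP in the gas phase, unless something else is named, and a barrier is counted from the reactant at its lowest located minimum. The step comes out with a reaction energy of 0.7 kcal/mol in electronic energy between the separate, relaxed molecules of the two sides at ωB97M-V/def2-TZVP//B3LYP-D3(BJ)/def2-SVP in the gas phase.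

B: What do the surroundings do to the climb?

A: In the calculation, going from the gas phase to the SMD (solvation model based on density) continuum model of acetonitrile at B3LYP-D3(BJ)/def2-SVP, in electronic energy, moves the barrier, counted from the reactant at its lowest located minimum, by 0.6 kcal/mol, which counts as about the same. Likewise, going from the gas phase to the SMD (solvation model based on density) continuum model of toluene at B3LYP-D3(BJ)/def2-SVP, in electronic energy, moves the barrier, counted from the reactant at its lowest located minimum, by 0.2 kcal/mol, which counts as about the same.

B: And how high is the barrier itself?

A: On the computed surface, the barrier in electronic energy above the reactant at its lowest located minimum in the gas phase, always with the saddle point and the minima on both sides as optimised at B3LYP-D3(BJ)/def2-SVP, comes to 9.5 kcal/mol at B3LYP-D3(BJ)/def2-SVP, 9.3 kcal/mol at B3LYP-D3(BJ)/6-31G(d), 8.3 kcal/mol at PBE0-D3(BJ)/def2-TZVP, 10.2 kcal/mol at ωB97X-D/def2-SVP and 9.7 kcal/mol at ωB97M-V/def2-TZVP. The blind forecast of 16.0 kcal/mol for the barrier in electronic energy above the reactant at its lowest located minimum at ωB97M-V/def2-TZVP//B3LYP-D3(BJ)/def2-SVP in the gas phase lies 6.3 kcal/mol over the calculated value.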